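How high is the barrier for this hydrogen to move along the chain, and what does the top of that climb look like?

Let us begin with what the forecaster had. It was given the structures and the bonds that change, and it saw no number of the calculation. Here is the step as drawn: `C[Si](C)(C)/[C:1]([C:6](C)=[CH2:2])=[CH:9]/[CH3:4]>>C[Si](C)(C)/[C:1](=[C:6](\C)[CH3:2])[CH:9]=[CH2:4]`.

The step drawn here, read from left to right, is a [1,5]-sigmatropic hydrogen shift.

Read the drawing slowly. H4 sits on C4, a methyl carbon joined to C9. The chain runs from C9 through C1 and C6 to C2, with a trimethylsilyl group on C1 and a methyl group on C6. H4-C4 breaks and H4-C2 forms. C4-C9 rises to a double bond, C9-C1 drops to a single bond, C1-C6 rises to a double bond, and C6-C2 drops to a single bond.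

From there the forecaster reasoned that the chain would need the s-cis arrangement about C1-C6. The forecaster thought that folding the chain would add some cost. It expected the effect of the trimethylsilyl group on the barrier to be small and roughly cancelling. The forecaster expected the ordered cyclic geometry to raise the barrier somewhat through an entropic cost. The forecaster judged the product to be about as stable as the reactant. The highly substituted C1-C6 double bond might make the product slightly more stable. A step that close to thermoneutral should have a nearly symmetric transition state. The forecaster pictured H4 roughly midway between C2 and C4. It expected H4-C4 to be very slightly shorter than H4-C2. The forecaster concluded that the transition state would be central.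

Now let us go through the calculation, beginning with the bond that breaks. The optimised reactant has H4-C4 at 1.10 Å at the reactant end of the path. At the saddle point the calculation locates H4-C4 at 1.43 Å at the transition state: the forecast of 1.40 Å for H4-C4 came out 0.03 Å too short, which counts as a hit.

On the receiving side, the same structure has H4-C2 at 1.42 Å: the forecast of 1.45 Å for H4-C2 came out 0.03 Å too long, which counts as a hit. The product end of the path then shows H4-C2 at 1.10 Å at the product end of the path.

The saddle point has a single imaginary frequency of 1613i cm-1, and of the stretching of the two forming and breaking bonds in the imaginary mode, H4-C2 makes up 51%.

How far have the bonds come at that point? For the answer we need one convention: charges are IAO charges and bond orders are Wiberg bond orders in the IAO basis, at B3LYP-D3(BJ)/def2-SVP. The two bonds at the moving hydrogen show an H4-C2 bond order of 0.47 at the transition state and an H4-C4 bond order of 0.46. Along the carbon chain the structure has a C4-C9 bond order of 1.38 and a C9-C1 bond order of 1.45. The rest of the chain adds a C1-C6 bond order of 1.39 and a C6-C2 bond order of 1.37. H4-C2 has made 49% of its change in bond order, and H4-C4 has made 52% of its change in bond order. The calculation also assigns a synchronicity of 0.97 at the transition state, and the two forming and breaking bonds have made 50% of their change in bond order on average at the transition state. The blind forecast that the transition state would be central holds: this is a central transition state.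

That leaves the energies. For these, the setting, unless another is named: free energy (harmonic, 1 M), ωB97M-V/def2-TZVP//B3LYP-D3(BJ)/def2-SVP, the gas phase, with a barrier measured from the minimum at the reactant end of the path. The path has a single stage. Between its two ends the calculation finds a 3.3 kcal/mol reaction energy at ωB97M-V/def2-TZVP//B3LYP-D3(BJ)/def2-SVP in the gas phase, in free energy (harmonic, 1 M), between the minima at the two ends of the path. At this level and between these minima, the product is less stable, relative to the reactant, than the forecaster had guessed. A continuum medium can be tried as well: at B3LYP-D3(BJ)/def2-SVP, in electronic energy, the SMD (solvation model based on density) continuum model of acetonitrile in place of the gas phase moves the barrier, counted from the reactant at its lowest located minimum, by 0.4 kcal/mol: the two values count as about the same. For the climb itself, on the geometries optimised at B3LYP-D3(BJ)/def2-SVP, the saddle point's and those of the minima on both sides, the barrier in free energy (harmonic, 1 M) above the minimum at the reactant end of the path in the gas phase comes to 34.5 kcal/mol at B3LYP-D3(BJ)/def2-SVP, 38.4 kcal/mol at M06-2X/6-311+G(d,p), 38.2 kcal/mol at M06-2X/6-31G(d), 37.2 kcal/mol at ωB97X-D/def2-SVP and 39.1 kcal/mol at ωB97M-V/def2-TZVP. The blind forecast of 36.0 kcal/mol for the barrier in free energy (harmonic, 1 M) above the minimum at the reactant end of the path at ωB97M-V/def2-TZVP//B3LYP-D3(BJ)/def2-SVP in the gas phase came out 3.1 kcal/mol too low.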